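An amine oxide group on a methylene carbon, and next to that carbon a branched carbon bearing one hydrogen: these are the groups at the reacting atoms in `CC(C)[C@H:7](C)[CH2:1][N+:9](C)(C)[O-:5]>>CC(C)[C:7](C)=[CH2:1].C[N:9](C)[OH:5]`.

The step drawn here, read from left to right, is a Cope elimination.

What does each atom carry in the reactant `CC(C)[C@H:7](C)[CH2:1][N+:9](C)(C)[O-:5]`? N9 bears two methyl groups, O5 and the methylene carbon C1. N9 has a formal positive charge and O5 a formal negative charge, and the molecule as a whole is neutral. C1 bears two hydrogens and is joined to C7. Besides C1, C7 bears H7, a methyl group and an isopropyl group. These four substituents differ, and C7 is a stereocentre as drawn. H7 and N9 therefore stand on adjacent carbons, and O5 has no bond to H7 in the reactant.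

What stands on the right of the arrow? One molecule on the left gives two: the alkene `C=C(C)C(C)C` and the hydroxylamine `CN(C)O`.

Which bonds change? Two bonds break, C1-N9 and H7-C7. One bond forms, H7-O5. C7-C1 rises to a double bond.

What is new in the products? The alkene has its double bond between C7 and C1. C7 bears the methyl and isopropyl groups and is no longer a stereocentre, and C1 is a methylene end. The hydroxylamine has the new H7-O5 bond, and N9 bears two methyl groups and O5, with no formal charge on either atom.

B3LYP-D3(BJ)/def2-SVP, gas phase, for energies, geometries and harmonic frequencies alike; in this class one molecule passes through the saddle point, and both barriers count from the reactant at its lowest located minimum. Added here is the change in zero-point energy, the energy that a molecule's vibrations keep even at absolute zero. A correction of -4.9 kcal/mol leads from 18.7 kcal/mol in electronic energy to 13.8 kcal/mol with zero-point energy.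

63 reactions counted for the class: a median correction of -4.3 kcal/mol, four in five between -4.8 kcal/mol and -3.5 kcal/mol. Among these reactions a correction of -4.3 kcal/mol brought the electronic barrier to the one with zero-point energy, within a margin of 0.8 kcal/mol, in at least four cases in five. What the median correction gives here, 14.4 kcal/mol, misses the computed 13.8 kcal/mol by 0.6 kcal/mol: inside the margin. This step's electronic barrier is better taken from ωB97M-V/def2-TZVP, which on the same geometries gives 27.6 kcal/mol.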